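Student: Which bonds change in this step, and what do I allow for on its barrier?

Tutor: Start with the groups around the reacting atoms, which you can read off the drawing: `CS[C:3](=[S:7])[O:2][CH2:4][CH2:5]C#N>>CS[C:3]([SH:7])=[O:2].N#C[CH:5]=[CH2:4]`. As drawn, from left to right, this step is a Chugaev elimination. In the reactant, C3 carries the methylthio group, S7 by a double bond and O2 by a single bond. O2 leads on to the methylene carbon C4, and C4 is bonded to C5, which bears the cyano group and H5. The new bond H5-S7 forms, while H5-C5 and C4-O2 break. At the saddle point, the reacting atoms form a ring of six atoms. O2-C3 rises to a double bond and C3-S7 drops to a single bond, leaving S7 bearing the former H5 in `CSC(=O)S`. C5-C4 rises to a double bond, giving the alkene `C=CC#N`.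

Counted from the reactant at its lowest located minimum: electronic energies, gas phase, geometries from B3LYP-D3(BJ)/def2-SVP throughout. At M06-2X/def2-TZVP this step's barrier is 46.4 kcal/mol, at ωB97M-V/def2-TZVP 44.8 kcal/mol: a move by -1.6 kcal/mol. The 105 steps of its class computed alike show -1.6 kcal/mol in the median for that change, eight of ten between -2.0 kcal/mol and -1.1 kcal/mol: this step lies inside that span. For a next step computed alike expect the barrier at ωB97M-V/def2-TZVP within 0.5 kcal/mol of its barrier at M06-2X/def2-TZVP plus the class's median: it held in eight of ten or more of these steps. Left as it stands, this step's 46.4 kcal/mol at M06-2X/def2-TZVP lies 1.6 kcal/mol from its barrier at ωB97M-V/def2-TZVP; once the median is added the distance is 0.0 kcal/mol (the sum: 44.8 kcal/mol): within the allowance. The 105 steps counted include this step.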